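`C1CC1[N+:1](=[CH2:3])[O-:6].NC(=O)[CH:2]=[CH2:4]>>NC(=O)[C@@H:2]1[O:6][N:1](C2CC2)[CH2:3][CH2:4]1`

`CC[N+:1](=[CH2:3])[O-:6].NC(=O)[CH:2]=[CH2:4]>>CC[N:1]1[CH2:3][CH2:4][C@H:2](C(N)=O)[O:6]1`

The pair shown is made of two reactions of a single class: each time, from left to right as drawn, a 1,3-dipolar cycloaddition of a nitrone to an alkene.

The cyclopropyl member and the ethyl member share the same alkene, `[CH2:4]=[CH:2]C(N)=O`, with the carbamoyl group on C2 and C4 as the bare methylene end. They also share the core of the nitrone: C3 is a methylene end double-bonded to N1, N1 carries the formal plus charge, and O6 on N1 carries the formal minus charge. The left-hand side of each reaction holds these two separate molecules, nitrone and alkene. The right-hand side holds one molecule, built around a saturated five-membered ring of C2, O6, N1, C3 and C4. Two new bonds close that ring: C3-C4 and O6-C2. C3-N1 drops to a single bond, C4-C2 drops to a single bond, and the formal charges on N1 and O6 are gone. The one group that changes between the two members is the group on N1: a cyclopropyl ring in the cyclopropyl member, an ethyl chain in the ethyl member. On the left-hand side it sits on the charged nitrogen of the nitrone, and on the right-hand side on the ring nitrogen. That puts it directly on an atom whose bonds change, next to C3 and O6.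

At neither level is a structure relaxed again: reactants and products stand as optimised at B3LYP-D3(BJ)/def2-SVP; lower means more negative or less positive, and a lower member is named only where the two differ by more than 1.0 kcal/mol; right-hand side less left-hand side, taken between the separate, relaxed molecules of the two sides: that is either member's reaction energy; the four reaction energies are electronic energies, computed for the gas phase.

The reaction energies at B3LYP-D3(BJ)/def2-SVP are -34.9 kcal/mol (the cyclopropyl member) and -34.3 kcal/mol (the ethyl member); the two differ by 0.6 kcal/mol: too close to call.

At ωB97M-V/def2-TZVP the cyclopropyl member shows a reaction energy of -38.6 kcal/mol, the ethyl member one of -37.3 kcal/mol; the two differ by 1.3 kcal/mol, with the cyclopropyl member the lower.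

Subtracting the cyclopropyl member's reaction energy from the ethyl member's gives the energy of a formal exchange: the ethyl member's reaction forwards, the cyclopropyl member's backwards.

As the level changes, the cyclopropyl member's reaction energy shifts by -3.7 kcal/mol, the ethyl member's by -3.0 kcal/mol; with its sign, the difference is +0.6 kcal/mol before and +1.3 kcal/mol after the change, 0.7 kcal/mol apart.

The count for this class covers 534 pairs built from 643 reactions: by size, reaction energies shift by 3.7 kcal/mol in the median and differences change by 0.8 kcal/mol; eight in ten differences change by no more than 1.6 kcal/mol; ranking is possible at B3LYP-D3(BJ)/def2-SVP for 385 pairs: at ωB97M-V/def2-TZVP the ranking comes out the same in 341, opposite in 1, too close to call in 43; the pairs counted for the class include this pair.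

For one more pair from the class, carry the difference at B3LYP-D3(BJ)/def2-SVP over unchanged; eight times out of ten the difference at ωB97M-V/def2-TZVP lies within 1.6 kcal/mol of that; the ranking is kept in 341 of 385 ranked pairs; single reaction energies are shifted at least twice as much, 3.7 kcal/mol against 0.8 kcal/mol in the median; the accuracy of either level is not what these counts test.

Held against that rule, this pair's difference changes by 0.7 kcal/mol, within the rule's 1.6 kcal/mol; and a ranking is possible at ωB97M-V/def2-TZVP (the cyclopropyl member lower) but not at B3LYP-D3(BJ)/def2-SVP.

How often such an estimate holds was counted on some computed cases of the class; for further cases it may hold less often.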